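Picture yourself handed two drawings and nothing else. That was the forecaster's position: it saw the structures, the bonds that change, and what was asked. It saw no number from any calculation.

What do the drawings say? Partner A is `[CH2:9]=[CH:6][C:5](=[CH2:3])Br`, which bears C3, C5, C6 and C9, and partner B is `[CH2:7]=[CH:2]C(=O)C(F)(F)F`, which bears C2 and C7. In partner A the bromine sits on C5, and the four carbons run from C3 through C5 and C6 to C9. In partner B the ketone carbon that carries the trifluoromethyl group is attached to C2, and C7 is the free methylene end. Two bonds form: C9-C7 forms and C3-C2 forms, so a ring of six carbons closes. In the product, C6-C5 rises to a double bond, and the bromine stays on C5. C9-C6 drops to a single bond, C5-C3 drops to a single bond, and C7-C2 drops to a single bond. The path asked about is the endo one, with the ketone's carbonyl group s-cis to the C7-C2 double bond.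

How did the forecaster get from there to numbers? The forecaster reasoned that the ketone group lowers the empty orbital of the alkene, so that donation from the four-carbon partner into it should carry the reaction. It reasoned that the accepting orbital would weigh heaviest on the unsubstituted end. The bond made at that end was expected to run ahead of the other one. The bond to the carbon bearing the acyl group was expected to trail and to be the longer of the two at the saddle point. With so strong an acceptor the forecaster thought the barrier should be fairly low for a cycloaddition without solvent. The forecaster judged the partial bonds to be clearly engaged yet still longer than finished bonds, so it guessed a central transition state.

Now to the calculation, beginning with geometry. The reacting atoms form a ring of six atoms at the saddle point, and the path runs in one stage. Where does the bond at the methylene end stand? The optimised structure has C9-C7 at 2.04 Å at the transition state. On that distance, the forecast of 2.05 Å for C9-C7 was 0.01 Å too long, which counts as a hit. And the other new bond? The same structure shows C3-C2 at 2.60 Å. The forecast of 2.45 Å for C3-C2 was 0.15 Å too short, which counts as a hit. For scale, the finished ring has C9-C7 at 1.53 Å at the product end of the path and C3-C2 at 1.54 Å.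

How high is the climb? A word on conventions comes before any energy: unless something else is named, an energy here is an electronic energy at ωB97M-V/def2-TZVP on geometries from B3LYP-D3(BJ)/def2-SVP in the gas phase, and a barrier is counted from the separated molecules. Computed in that way, the step has a barrier in electronic energy above the separated molecules at ωB97M-V/def2-TZVP//B3LYP-D3(BJ)/def2-SVP in the gas phase that comes to 13.7 kcal/mol. As to the height, the blind forecast of 14.0 kcal/mol for the barrier in electronic energy above the separated molecules at ωB97M-V/def2-TZVP//B3LYP-D3(BJ)/def2-SVP in the gas phase was 0.3 kcal/mol too high, which counts as a hit. Beyond the saddle point lies a -47.7 kcal/mol reaction energy in electronic energy between the separate, relaxed molecules of the two sides at ωB97M-V/def2-TZVP//B3LYP-D3(BJ)/def2-SVP in the gas phase.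

One question is left: how far along is the bonding at the top? You need a definition here too: by bond order is meant the Wiberg bond order in the IAO basis, by charge the IAO charge, at B3LYP-D3(BJ)/def2-SVP. By this count C9-C7 has made 46% of its change in bond order at the transition state, and C3-C2 has made 20% of its change in bond order. You can also follow the electrons between the two molecules: partner A has given up 0.14 e of charge at the transition state. For the pair of new bonds, on average the two forming bonds stand at 33% of their change in bond order at the transition state. Concerning the place of the saddle point on the path, the blind forecast that the transition state would be central does not hold: the saddle point is early.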